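On the board we have `OO/[N:3]=[CH:7]\O>>[H]/[O+]=[C-:7]\[NH:3]OO`, the first reaction, and `[H]/N=[C:9](/N)[O:6]C[CH:2]=[O:11]>>[H]/N=[C:9](/N)[O:11][CH:2]1C[O:6]1`, the second reaction. Put the hydrogen shift from carbon to nitrogen beside the rearrangement that turns an aldehyde into an epoxide: which of the two has the higher free-energy barrier, and how do the two barriers stand against each other in electronic energy?

We begin on the left of the first drawing and walk along the atoms. The molecule holds one carbon, one nitrogen and three oxygens. C7 carries H7, a hydroxyl group and a double bond to N3. N3 carries the other end of that double bond and a hydroperoxy group: two oxygens in a chain, with a hydrogen on the outer one. Counting hydrogens, we find three: H7 on carbon, one on the hydroxyl oxygen and one on the outer oxygen of the hydroperoxy group. Nothing on this side bears a formal charge.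

On the right of the arrow, H7 has moved across to N3, and the other two hydrogens stay on their oxygens. That gives us two changes to write down: N3-H7 forms and C7-H7 breaks. The hydrogen travels between two atoms already bonded to each other, along the one link that joins them. What is there at the end that was missing at the start? N3 now has three single bonds, to C7, to the former H7 and to the hydroperoxy group. C7 now has two neighbours, N3 and the oxygen, and the drawing gives it a formal minus charge. That oxygen keeps its hydrogen, is drawn with a double bond to C7 and takes a formal plus charge. The product holds a pair of opposite formal charges on neighbouring atoms, and the hydroperoxy group comes through the change as it went in.

The second drawing starts from a chain as well. C9 carries a double bond to a nitrogen that bears one hydrogen, an amino group and O6. From O6 the chain runs on to a methylene carbon and then to C2, the carbon of an aldehyde group, with O11 as its carbonyl oxygen. Six hydrogens stand on this molecule: one on the imine nitrogen, two on the amino group, two on the methylene carbon and one on C2. All six stay where they are.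

On the right of the arrow, C9 still has both nitrogens, and its oxygen is now O11. O11 in turn sits on C2 by a single bond. C2 is also bonded to O6, and O6 stays on the methylene carbon, so C2, O6 and the methylene carbon make a three-membered ring, an epoxide. Writing down the changes, C2-O6 forms, C9-O11 forms and C9-O6 breaks, and C2-O11 drops to a single bond. That is two bonds formed, one broken and one that goes from double to single, all in the same step. At the transition state the reacting atoms make a ring of four atoms: C2, O6, C9 and O11. The carbon with its two nitrogens has passed from O6 to O11, and the aldehyde group has given way to the ring.

Side by side, the two reactants share a feature: a carbon that holds an oxygen and a double bond to nitrogen. In the first reaction that carbon gives up its hydrogen; in the second reaction it changes its oxygen partner. The chain of heavy atoms in the first reaction is the same on both sides of the arrow, while the heavy atoms of the second reaction join up in a new way and close a ring. Formal charges appear on the first product alone. The oxygen-oxygen link stands in the first reaction alone, and the amino group in the second reaction alone.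

Looking down the changing bonds of both drawings, we note that in the first reaction a hydrogen is among the atoms whose bonds form or break, in the second reaction none is; both start from one molecule and end as one. All barriers here stand at ωB97M-V/def2-TZVP on geometries from B3LYP-D3(BJ)/def2-SVP in the gas phase; each barrier is counted from the minimum at the reactant end of the path. Zero-point and thermal terms come from a frequency calculation at B3LYP-D3(BJ)/def2-SVP, at 298.15 K. For the first reaction, in kcal/mol: 69.9 in electronic energy, 65.7 with zero-point energy, 65.8 as an enthalpy, 65.6 as a free energy (harmonic, 1 atm), 65.7 as a free energy (low modes after Grimme, 1 M). The second reaction's barrier in kcal/mol: electronic energy 69.4; with zero-point energy 67.0; enthalpy 67.0; free energy (harmonic, 1 atm) 67.8; free energy (low modes after Grimme, 1 M) 67.4. A move of the standard state from 1 atm to 1 M changes neither free-energy barrier: one species goes in and one saddle point comes out in each reaction. Apart from the standard state, the last step moves the first reaction's barrier by about 0.0 and the second's by about -0.4 kcal/mol: the low modes' treatment after Grimme.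

The two barriers, within 1.0 kcal/mol of each other in electronic energy, lie 1.7 kcal/mol apart in free energy (low modes after Grimme, 1 M), the second reaction's the higher. Step by step, the first reaction's barrier less the second's changes by -1.8 with zero-point energy, by +0.1 on the way to enthalpy, by -1.0 on the way to free energy and by +0.5 kcal/mol in the last step: together -2.2 kcal/mol, from +0.5 kcal/mol in electronic energy to -1.7 kcal/mol in free energy (low modes after Grimme, 1 M); a plus raises the first reaction's barrier against the second's. Of the four steps zero-point energy moves the gap most; in 74 of every 100 pairs of this kind computed alike in which one step leads at all, the same step leads. With zero-point energy the first reaction's barrier changes by -4.2 and the second reaction's by -2.4 kcal/mol: the lower step, by 1.8 kcal/mol, is the first reaction's.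

C7-H7 sits at the carbon end of the carbon-nitrogen double bond as drawn, on the same carbon as the hydroxyl group. Above 2,500 cm-1 the first reaction has three modes in the reactant and two at the saddle point, the second six and six; in both the first count equals the number of bonds to hydrogen atoms; C7-H7, the one bond to hydrogen that breaks in the first reaction, stands beside one such mode that is missing at its saddle point; the second reaction has no bond to hydrogen that breaks and keeps every such mode. Both drawings carry hydrogens, and the calculation sorts the stretches of their bonds from everything else: the modes above 2,500 cm-1 move the first reaction's barrier by -4.7 and the second's by +0.2 kcal/mol: the first reaction's part is the lower by 4.9 kcal/mol; all other modes together move the first's by +0.5 and the second's by -2.6 kcal/mol. Our two drawings put a travelling hydrogen on one side of the board and six stationary ones on the other: the zero-point step is the lower where a hydrogen is among the atoms whose bonds form or break, as in 79 of 100 pairs of this kind. The modes above 2,500 cm-1 are the stretches of the bonds to hydrogen; in the first reaction the one such bond that breaks has no stretch of that kind at the saddle point: it has become the motion over the barrier, which carries no zero-point energy: so the first reaction's barrier with zero-point energy falls; of the 4.9 kcal/mol that the modes above 2,500 cm-1 put between the two barriers, all other modes together take back 3.1 kcal/mol.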